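Read the groups at the reacting atoms straight off the structures: `c1coc([C:1]#[CH:9])c1.C[S:7][OH:2]>>C[S@@:7]([C:1](c1ccco1)=[CH2:9])=[O:2]`. What sits on the alkyne? C1 carries a furan ring, joined through the ring carbon next to the ring oxygen, and C9, at the other end of the triple bond, carries one hydrogen. And on the partner? S7 carries a methyl group and O2, and O2 carries H2. The step drawn here, read from left to right, is a syn addition of a sulfenic acid to an alkyne over five centres, giving the vinyl sulfoxide. Which bonds do you have to follow? O2-H2 breaks. C9-H2 forms, so the hydrogen of the acid ends up on the terminal alkyne carbon. C1-S7 forms, joining the sulfur to the carbon that bears the furan ring. C9-C1, a triple bond in the alkyne, is drawn as a double bond in the product. What is new there? C1 now bears the sulfur, C9 has become a methylene end, and S7 bears C1 beside its methyl group, with O2 drawn double to it as the sulfoxide oxygen. Counted from the separated molecules: electronic energies, gas phase, geometries from B3LYP-D3(BJ)/def2-SVP throughout. The barrier of this step: 11.3 kcal/mol at M06-2X/def2-TZVP; 11.0 kcal/mol at ωB97M-V/def2-TZVP; the move, -0.3 kcal/mol. The 338 steps of its class computed alike show -0.6 kcal/mol in the median for that change, eight of ten between -1.1 kcal/mol and -0.3 kcal/mol: this step lies at the upper edge of that span. Take what M06-2X/def2-TZVP gives for the barrier of a next step computed alike, add the class's median, and the result estimates the ωB97M-V/def2-TZVP barrier within an allowance of 0.5 kcal/mol: among the steps counted the allowance covered eight of ten or more. This step's own barriers, 11.3 kcal/mol at M06-2X/def2-TZVP and 11.0 kcal/mol at ωB97M-V/def2-TZVP, differ by 0.3 kcal/mol; once the median is added the distance is 0.3 kcal/mol (the sum: 10.7 kcal/mol): within the allowance. This step is itself among the 338 steps counted.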